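`C[N+:4](C)([CH2:2][CH3:6])[CH-:1]CC#N`

The bonds to watch are H6-C1, H6-C6 and C2-N4, in `C[N+:4](C)([CH2:2][CH3:6])[CH-:1]CC#N>>[CH2:6]=[CH2:2].C[N:4](C)[CH2:1]CC#N`. As drawn, from left to right, this step is an alpha',beta elimination of a free ammonium ylide over five centres, the ylide carbon taking the beta hydrogen, giving an alkene and a tertiary amine. What is the starting molecule? It is the ylide `[CH3:6][CH2:2][N+:4](C)(C)[CH-:1]CC#N`, with its two formal charges on neighbouring atoms: N4 carries the plus, C1 the minus. What sits on N4? Two methyl groups, C1, and an ethyl group joined through C2, whose other carbon, C6, holds H6. And on C1? One hydrogen and a methylene carbon that bears the cyano group. Which changes does the drawing demand? H6-C6 breaks, H6-C1 forms, and C2-N4 breaks. Then C6-C2 rises to a double bond, and `C=C` is ethene. What is new in the other product, `C[N:4](C)[CH2:1]CC#N`? C1 now bears two hydrogens, and N4 bears three carbons and no charge. Both barriers start from the reactant at its lowest located minimum; B3LYP-D3(BJ)/def2-SVP is the level of geometries, harmonic frequencies and energies alike; the gas is ideal, 1 atm, 298.15 K; in this class one molecule passes through the saddle point. Three terms lead from the electronic barrier to the free energy of activation: zero-point energy, thermal enthalpy, and minus the temperature times the entropy, each as a change. This step's barrier goes from 10.3 kcal/mol in electronic energy to 7.6 kcal/mol in free energy: by -2.7 kcal/mol. With 35 of the class's steps counted the median correction is -2.9 kcal/mol; four in five range from -4.2 kcal/mol to -1.5 kcal/mol; the step told here lies inside that range. The class's lesson for a further step: electronic barrier less 2.9 kcal/mol for the barrier in free energy; a margin of 1.4 kcal/mol covered at least four in five counted steps. Applied here the rule yields 7.4 kcal/mol, the calculation 7.6 kcal/mol; that leaves 0.2 kcal/mol, which is inside the margin.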